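Bonds first, from this step: `[CuH:3]<-1<-2(<-[CH:1](CNc3c(Cl)nc(c(n3)N)C(=O)N=C(N)N)=[CH2:4]2)<-[P](C(C)C)(CC[P]1(C(C)C)C(C)C)C(C)C>>[Cu:3]<-1(<-[P](CC[P]1(C(C)C)C(C)C)(C(C)C)C(C)C)[CH2:4][CH2:1]CNc1nc(c(nc1Cl)C(=O)N=C(N)N)N`. As drawn, C1-H3 forms while Cu3-H3 and Cu3-C1 break. What happens here is the shift of a hydride from copper to the inner carbon of a bound alkene. Now the metal. In the starting complex Cu3 bears bis(diisopropylphosphino)ethane. Beside that ligand, Cu3 carries H3 and holds the alkene C1-C4 side-on. C4 is the end carbon, and C1 carries the side chain that ends in an aromatic ring with chloro, amino and acylguanidine groups. In the final form, Cu3 stays on C4 and keeps its ligand. A neural network potential named OrbMol v2 produced the structures and energies; the potential was trained to reproduce ωB97M-V/def2-TZVPD, and a small network, taught at that level on copper hydride insertions that leave copper on the inner carbon and on like steps at other metals, but on none that leave copper on the end carbon, corrected both geometries and energies. What does the drawing leave open? Which end of the alkene takes the hydride? The drawing fixed the direction of addition, the calculation did not choose it, and the direction with Cu3 on C1 is not part of this account. Does another group of the molecule compete for the hydride? Whether the hydride would take another group of the molecule first was not examined. Which spin state applies? The complex was treated as a singlet throughout. And what about the rest of the cycle? The earlier and later steps of the cycle were not calculated. How does the shape run on the way up? In the starting form Cu3-H3 is 1.59 Å, at the top of the barrier 1.61 Å, and in the starting form Cu3-C1 is 2.12 Å, at the top of the barrier 2.08 Å. C1-H3 is 1.66 Å at the top of the barrier, and C1-C4 runs from 1.36 Å in the starting form to 1.42 Å at the top of the barrier. What about the final form? No bond lengths are given for the end, as too few were checked. And the energies? Numbers mean gas-phase electronic energy, counted from the starting minimum. The step has a barrier of 8.5 kcal/mol. The barrier is that of a single initial conformer. The second minimum sits 20.1 kcal/mol below the first, and the final form faces a barrier of 28.6 kcal/mol for the way back. Zero-point energy is missing from the electronic energies, while a hydrogen moves in this step.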